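The bonds to be made and broken are read from the reaction as drawn: `COC(=O)C[N-:9]/[N+:7](C)=[N:1]/C.FC(F)(F)[C:3]#[CH:8]>>COC(=O)C[N:9]1[N:7](C)[N:1](C)[CH:8]=[C:3]1C(F)(F)F`. As drawn, from left to right, this step is a 1,3-dipolar cycloaddition of an azimine to an alkyne. Two bonds form, N1-C8 and N9-C3, and no bond breaks. N1-N7 drops to a single bond and C8-C3 drops to a double bond. The azimine `C/[N:1]=[N+:7](\C)[N-:9]CC(=O)OC` is an open chain of three nitrogen atoms, N9, N7 and N1. Its middle atom N7 carries the formal positive charge, a methyl group and the double bond to N1. N9 carries the formal negative charge and a methylene group, and that methylene group leads on to a methyl ester. N1, at the other end of the chain, carries a methyl group. The two formal charges cancel, so the molecule is neutral overall. The alkyne `[CH:8]#[C:3]C(F)(F)F` has two different ends: C3 bears a trifluoromethyl group and C8 bears a hydrogen atom. The new bonds pair the ends of the chain with the ends of the alkyne in one particular way: N1, with its methyl group, goes to C8, with its hydrogen atom, and N9, with its methylene group, goes to C3, with its trifluoromethyl group. The transition state holds the reacting atoms in a ring of five atoms. The product `COC(=O)C[N:9]1[C:3](C(F)(F)F)=[CH:8][N:1](C)[N:7]1C` is a neutral five-membered ring of three nitrogen atoms and two carbon atoms, with C8-C3 as its one double bond. Each of the three nitrogen atoms now bears three single bonds, one of them to its own carbon substituent, and the formal charges are gone. The geometries come from B3LYP-D3(BJ)/def2-SVP; the barriers, electronic energies in the gas phase, count from the separated molecules. This step's barrier reads 21.0 kcal/mol at M06-2X/def2-TZVP and 21.3 kcal/mol at ωB97M-V/def2-TZVP, a move by +0.3 kcal/mol. That move has a median of -0.9 kcal/mol in its class (255 steps computed alike) and runs from -1.7 kcal/mol to -0.2 kcal/mol in eight of ten: this step lies over the upper end of that span. What to allow for on a next step of this class computed alike: 0.8 kcal/mol around the barrier at M06-2X/def2-TZVP with the class's median added, as in eight of ten or more of these steps. Held against this step: the sum, 20.1 kcal/mol, lies 1.2 kcal/mol from the barrier at ωB97M-V/def2-TZVP, 21.3 kcal/mol: outside the allowance.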